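In `C[S:8][O:5][CH2:3][C:9]#[C:7]c1cccnc1>>C[S@@:8](=[O:5])[C:7](c1cccnc1)=[C:9]=[CH2:3]`, C7-S8 has to be made and C3-O5 has to be broken.

The step drawn here, read from left to right, is a [2,3]-sigmatropic rearrangement of a propargylic sulfenate to an allenyl sulfoxide.

What is the reactant? In `C[S:8][O:5][CH2:3][C:9]#[C:7]c1cccnc1`, a methyl group sits on S8, and S8 is singly bonded to O5. O5 is bonded to the methylene carbon C3, C3 to the alkyne carbon C9, and C9 is joined by a triple bond to C7.

What sits on the alkyne end of this chain? C7 carries a pyridine ring, attached with one ring carbon between the point of attachment and the ring nitrogen.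

What is the product? In `[CH2:3]=[C:9]=[C:7](c1cccnc1)[S@@:8](C)=[O:5]`, S8 is bonded to the methyl group, to C7 and, by a double bond, to O5, and S8 is drawn with a defined configuration. C7 carries the pyridine ring and is doubly bonded to C9, and C9 is doubly bonded to C3, a methylene end. The three carbons C7, C9 and C3 make up an allene.

Which atoms make up the ring of the transition state? S8, O5, C3, C9 and C7 form a ring of five atoms.

All energies are electronic energies in the gas phase; each reaction energy is taken between the reactant and the product, each at its lowest located minimum; both levels are run on one set of geometries, from B3LYP-D3(BJ)/def2-SVP.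

This step's reaction energy reads 0.6 kcal/mol at M06-2X/def2-TZVP and -2.8 kcal/mol at ωB97M-V/def2-TZVP; that is a shift of -3.4 kcal/mol; the reaction energy's sign turns between the two levels.

Within the class, over 138 counted steps, shifts run from -3.4 kcal/mol to -1.9 kcal/mol in eight cases of ten, with a median of -2.6 kcal/mol; among those counted, this step lies at the lower end of that span.

For a further step of this class, the reaction energy at ωB97M-V/def2-TZVP is estimated as the one at M06-2X/def2-TZVP less 2.6 kcal/mol, allowing 0.8 kcal/mol, as far as that span reaches from the median; the margin tells how well the one level can stand in for the other in this class, not how accurate either is.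

This step by the rule: 0.6 kcal/mol less 2.6 kcal/mol comes to -2.0 kcal/mol; at ωB97M-V/def2-TZVP the calculation gives -2.8 kcal/mol, a gap of 0.8 kcal/mol, inside the margin; the rule aside, 3.4 kcal/mol separates the value at M06-2X/def2-TZVP from the value at ωB97M-V/def2-TZVP.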